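Put yourself where the forecaster stood. It could see the structures, the bonds that change, the level and the medium; it could see no number of the calculation. So what was on the table? Here is the step as drawn: `C[S@:9]([CH2:5][C:1](Cl)=[CH2:6])=[N:7]C(=O)C#N>>C[S:9][N:7](C(=O)C#N)[CH2:6][C:1](Cl)=[CH2:5]`.

Read it with me from left to right. S9 carries a methyl group, a double bond to N7 and a single bond to C5, the end of an allyl chain. C1 carries the chlorine, with a single bond to C5 and a double bond to C6. N7 carries an acyl group, and that acyl group bears a cyano group. Now look at the right-hand side. C6-N7 forms and C5-S9 breaks, while sulfur stays attached to nitrogen. C1-C5 rises to a double bond, and C6-C1 and N7-S9 each drop to a single bond.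

As drawn, from left to right, this step is a [2,3] rearrangement of an allyl sulfilimine to an N-allyl sulfenamide.

What would you make of that nitrogen? The forecaster reasoned that the acyl group and its cyano group would pull electron density away from N7 and dampen its push toward C6. It expected that to raise the barrier. Next comes the balance of bonds. The forecaster argued that a weak sulfur-nitrogen double bond and the C5-S9 bond would be traded for a strong C6-N7 bond. The step should then run clearly downhill. The forecaster concluded that such a step should have an early transition state, with C5-S9 only modestly stretched and C6-N7 still long. The forecaster guessed a value for the barrier and a length for each of the two bonds on these lines.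

Now open the calculation, and begin with the geometry, which you can picture. How long is the bond that has to go? The reactant has a C5-S9 distance of 1.88 Å at the reactant end of the path. The saddle point has a C5-S9 distance of 2.40 Å at the transition state. The forecast of 2.30 Å for C5-S9 proved 0.10 Å too short, which counts as a hit.

Turn to the bond that has to appear. The product has a C6-N7 distance of 1.46 Å at the product end of the path. The optimised saddle point has a C6-N7 distance of 2.28 Å at the transition state. The forecast of 2.20 Å for C6-N7 proved 0.08 Å too short, which counts as a hit.

Energies are next. The setting, unless another is named: free energy (low modes after Grimme, 1 M), ωB97M-V/def2-TZVP//B3LYP-D3(BJ)/def2-SVP, the gas phase, with a barrier measured from the reactant at its lowest located minimum. Compare the two ends of the step, and the calculation arrives at a reaction energy of -16.7 kcal/mol at ωB97M-V/def2-TZVP//B3LYP-D3(BJ)/def2-SVP in the gas phase, in free energy (low modes after Grimme, 1 M), between the reactant and the product, each at its lowest located minimum.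

Does a surrounding medium matter to the climb? The barrier, counted from the reactant at its lowest located minimum, rises by 1.8 kcal/mol on the way from the gas phase into a conductor-like polarizable continuum model of acetonitrile, at B3LYP-D3(BJ)/def2-SVP, in electronic energy. Take a second medium and a second model. The barrier, counted from the reactant at its lowest located minimum, moves by 0.1 kcal/mol on the way from the gas phase into the SMD (solvation model based on density) continuum model of toluene, at B3LYP-D3(BJ)/def2-SVP, in electronic energy: the two values count as about the same.

Now the height of the climb itself. Level after level on the same structures (the saddle point and the minima on both sides, from B3LYP-D3(BJ)/def2-SVP), the barrier in free energy (low modes after Grimme, 1 M) above the reactant at its lowest located minimum in the gas phase reads 15.0 kcal/mol at B3LYP-D3(BJ)/def2-SVP, 15.9 kcal/mol at B3LYP/6-31G(d), 17.9 kcal/mol at PBE0-D3(BJ)/def2-SVP, 21.1 kcal/mol at PBE0-D3(BJ)/def2-TZVP and 24.6 kcal/mol at ωB97M-V/def2-TZVP. The blind forecast of 21.0 kcal/mol for the barrier in free energy (low modes after Grimme, 1 M) above the reactant at its lowest located minimum at ωB97M-V/def2-TZVP//B3LYP-D3(BJ)/def2-SVP in the gas phase proved 3.6 kcal/mol too low.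

That leaves the look of the saddle point. How far have the bonds come there? Bond orders are Wiberg bond orders in the IAO basis and charges are IAO charges, at B3LYP-D3(BJ)/def2-SVP. The two bonds that form and break carry a C6-N7 bond order of 0.28 at the transition state and a C5-S9 bond order of 0.41. Inside the allyl chain you find a C1-C5 bond order of 1.40 and a C6-C1 bond order of 1.50. On sulfur, set a charge of 0.86 e on S9 at the reactant end of the path beside a charge of 0.58 e on S9 at the transition state.

Put those bond orders on a scale from start to finish. C6-N7 has made 28% of its change in bond order, and C5-S9 has made 52% of its change in bond order. C5-S9 is further along than C6-N7 at the transition state. And the course of events? Along the path C5-S9 changes before C6-N7, and along the path the bonds change in one stage. The two forming and breaking bonds have made 40% of their change in bond order on average at the transition state. The blind forecast that the transition state would be early holds: the saddle point is early.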